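`[CH:1]#[N+:2][NH-:7].C[C:3]#[C:4]c1ccccc1F`

Let us start with what has to be made and broken. Two bonds have to form, C1-C4 and N7-C3, and the drawing breaks no bond at all. Here is the whole reaction, with the reacting atoms labelled: `[CH:1]#[N+:2][NH-:7].C[C:3]#[C:4]c1ccccc1F>>C[c:3]1[nH:7][n:2][cH:1][c:4]1-c1ccccc1F`. The step drawn here, read from left to right, is a 1,3-dipolar cycloaddition of a nitrile imine to an alkyne.

Take the left-hand partner atom by atom. It is a chain of three heavy atoms, C1, N2 and N7. C1 carries one hydrogen and a triple bond to N2. N2 carries the positive formal charge. N7 carries one hydrogen and the negative formal charge, and a single bond joins it to N2. Now the second partner. C3 and C4 are joined by a triple bond, C3 carries a methyl group, and C4 carries a phenyl ring with a fluorine on the ring carbon next to the point of attachment.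

The right-hand side holds a ring of five atoms. Walk round it and you meet C1, N2, N7, C3 and C4, then C1 again. The methyl group is still on C3, the fluorinated phenyl ring is on C4, and N7 and C1 each still hold their hydrogen.

So much for the drawing; now you walk the path from the reactant end. Unless the sentence names something else, read every energy as electronic energy at B3LYP-D3(BJ)/def2-SVP in the gas phase and every barrier as measured from the complex of the two partners. The bond orders are of Wiberg's kind, in the IAO basis.

Watch two pairs of atoms, C1 with C4 and N7 with C3: 2% into the stretch of the path in which the bonds change, the electronic energy at B3LYP-D3(BJ)/def2-SVP in the gas phase stands at 12.6 kcal/mol above the complex of the two partners; C1-C4 is 2.60 Å long (bond order 0.07), N7-C3 is 2.58 Å long (0.07). The path has a single stage.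

Where does the transition state lie? The transition state lies at 23% of the stretch of the path in which the bonds change. How high does it stand? The calculation gives a barrier of 16.2 kcal/mol above the complex of the two partners, in electronic energy at B3LYP-D3(BJ)/def2-SVP in the gas phase. Beside it stands a barrier of 16.3 kcal/mol above the complex of the two partners, in electronic energy at ωB97M-V/def2-TZVP//B3LYP-D3(BJ)/def2-SVP in the gas phase. How far have C1-C4 and N7-C3 come there, counted in bond order? The two forming bonds have made 17% of their change in bond order at the transition state, on average: by that measure (under 40% early, over 60% late) it is early; where it lies on the way, in per cent of the stretch, is another measure.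

Look once more at C1-C4 and N7-C3: 52% into the stretch of the path in which the bonds change, the electronic energy at B3LYP-D3(BJ)/def2-SVP in the gas phase stands at 1.8 kcal/mol below the complex of the two partners; C1-C4 is 1.93 Å long (bond order 0.68), N7-C3 is 2.05 Å long (0.61). The path goes on beyond the point at 52% of that stretch: the energy there is still 97.4 kcal/mol above the minimum at the product end of the path. The step has a reaction energy of -99.2 kcal/mol between the minima at the two ends of the path, in electronic energy at B3LYP-D3(BJ)/def2-SVP in the gas phase.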